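The reaction as drawn is `CC(C)[C:9](=O)[O:6]/[CH:8]=[N:4]/C>>CC(C)[C:9](=O)[N:4](C)[CH:8]=[O:6]`. The step drawn here, read from left to right, is a Mumm rearrangement.

What sits at the reacting atoms of the reactant? C9 is a carbonyl carbon that carries an isopropyl group and a single bond to O6. O6 links C9 to C8. C8 carries one hydrogen and a double bond to N4, and N4 bears a methyl group. The molecule joins a carbonyl group through O6 to a carbon-nitrogen double bond.

What stands on the product side? The product is an imide, with three carbon neighbours on N4: C9, C8 and the methyl carbon. C9 is a carbonyl carbon that carries the isopropyl group. C8 carries one hydrogen and a double bond to O6.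

Which bonds differ between the two sides? N4-C9 is the new bond, and O6-C9 is gone: C9 passes from O6 to N4. C8-O6 rises to a double bond, and C8-N4 drops to a single bond.

Both levels are run on one set of geometries, from B3LYP-D3(BJ)/def2-SVP; the comparison is of electronic energies in the gas phase; each reaction energy is taken between the reactant and the product, each at its lowest located minimum.

For this step the calculation gives a reaction energy of -18.9 kcal/mol at B3LYP/def2-SVP and of -21.2 kcal/mol at B3LYP-D3(BJ)/def2-SVP: the reaction energy shifts by -2.3 kcal/mol.

Over 147 counted steps of this class, the median shift is -2.5 kcal/mol, with eight of ten between -3.3 kcal/mol and -1.1 kcal/mol; among those counted, this step lies inside that span.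

As to a further step of the class, take 2.5 kcal/mol off the value at B3LYP/def2-SVP, and the result estimates that step's reaction energy at B3LYP-D3(BJ)/def2-SVP, allowing 1.4 kcal/mol, as far as that span reaches from the median; the margin is on the shift between the two levels alone, not on how accurate either level is.

Worked on this step, -18.9 kcal/mol less 2.5 kcal/mol makes -21.4 kcal/mol; at B3LYP-D3(BJ)/def2-SVP the calculation gives -21.2 kcal/mol; the two values lie 0.2 kcal/mol apart, inside the margin.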